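`CO[C:9]1=[CH:2][CH:7]=[CH:1]C1.O=C/[CH:4]=[CH:6]/Cl`

Look at the four dienes before anything else, and start at the atoms that will react. A methoxy group sits directly on C9 in `CO[C:9]1=[CH:2][CH:7]=[CH:1]C1`, an ethyl group in `CC[C:9]1=[CH:2][CH:7]=[CH:1]C1`, a methyl group in `C[C:9]1=[CH:2][CH:7]=[CH:1]C1` and a chlorine atom in `Cl[C:9]1=[CH:2][CH:7]=[CH:1]C1`. Each of these is a five-membered carbon ring. C9 is double-bonded to C2, C2 is joined to C7, C7 is double-bonded to C1, and a methylene group links C1 back to C9. The other reactant is the same every time: `O=C/[CH:4]=[CH:6]/Cl`. There, C4 carries the aldehyde group, C6 carries a chlorine atom, and a double bond joins the two.

What has to happen? Written out for the methoxy member, the reaction is `CO[C:9]1=[CH:2][CH:7]=[CH:1]C1.O=C/[CH:4]=[CH:6]/Cl>>CO[C@@:9]12C[C@@H:1]([CH:7]=[CH:2]1)[C@@H:4](C=O)[C@@H:6]2Cl`. Two new bonds form, C9-C6 and C1-C4. C2-C7 rises to a double bond, while C9-C2, C7-C1 and C6-C4 each drop to a single bond. The reacting atoms make a ring of six atoms at the transition state. In the product, the old methylene group stands as a bridge between C9 and C1.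

Where does the varied group stand relative to all this? It stands on C9 itself, at one end of a new bond. The atom at the other end, C6, bears chlorine. The second new bond joins C1, which carries a single hydrogen, to C4, which carries the aldehyde group. How do the members sort as drawn? The methoxy member binds its group to C9 through oxygen, the methyl and ethyl members through carbon, and the chloro member through chlorine.

What would you guess with nothing but these drawings in front of you? Here is what the forecaster reasoned from the structures alone. The forecaster reasoned that the diene would be the electron-rich reactant and the aldehyde the electron-poor one. It reasoned that a group pushing electron density into the diene should bring the barrier down, and that a group pulling density out should push it up. The forecaster judged that methoxy would be the strongest donor through its oxygen lone pair, and it expected the lowest barrier there. The forecaster thought that methyl and ethyl would be weak donors, and it expected barriers above methoxy for both. It argued that the extra carbon of ethyl would get in the way at the new bond to C6, and it expected ethyl slightly above methyl. The forecaster reasoned that the chloro group would draw density out of the diene, and that its lone pairs would repel the chlorine on C6. It expected the highest barrier for the chloro member.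

Now to the calculation. The level is ωB97M-V/def2-TZVP//B3LYP-D3(BJ)/def2-SVP in the gas phase and the energies are given in electronic energy, unless something else is named; a barrier is counted from the separated molecules. The blind forecast that the barriers would rise in the order the methoxy member, the methyl member, the ethyl member and the chloro member does not hold: in rising order of the barrier in electronic energy above the separated molecules at ωB97M-V/def2-TZVP//B3LYP-D3(BJ)/def2-SVP in the gas phase: the ethyl member, 13.8 kcal/mol, and the methyl member, 13.8 kcal/mol, about the same; the methoxy member, 14.9 kcal/mol, and the chloro member, 15.2 kcal/mol, about the same. Across the series you get a range of 1.4 kcal/mol between the lowest and the highest value of the barrier in electronic energy above the separated molecules at ωB97M-V/def2-TZVP//B3LYP-D3(BJ)/def2-SVP in the gas phase in the series. A second set of electronic energies gives a range of 1.8 kcal/mol between the lowest and the highest value of the barrier in electronic energy above the separated molecules at B3LYP-D3(BJ)/def2-SVP in the gas phase in the series.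

Which other quantity changes from member to member alongside those barriers? Take one at a time, beginning with the reaction energy. In rising order of the reaction energy in electronic energy between the separate, relaxed molecules of the two sides at ωB97M-V/def2-TZVP//B3LYP-D3(BJ)/def2-SVP in the gas phase: the ethyl member, -30.7 kcal/mol, and the methyl member, -30.4 kcal/mol, and the chloro member, -29.7 kcal/mol, about the same; the methoxy member, -26.4 kcal/mol.

Now the transition states themselves. By bond order is meant the Wiberg bond order in the IAO basis, by charge the IAO charge, at B3LYP-D3(BJ)/def2-SVP. How far have the new bonds come? The transition state is early in all four members. On average the two forming bonds stand at 40% of their change in bond order at the transition state of the methoxy member, and on average the two forming bonds stand at 39% of their change in bond order at the transition state of the ethyl member. On average the two forming bonds stand at 39% of their change in bond order at the transition state of the methyl member, and on average the two forming bonds stand at 39% of their change in bond order at the transition state of the chloro member.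

Then the two lengths, taken for the oxygen-bound group and for the chlorine. C1-C4 at the transition state of the methoxy member, 2.25 Å, is longer than C9-C6, 2.14 Å. C9-C6 at the transition state of the chloro member, 2.11 Å, is shorter than C1-C4, 2.35 Å. Across all four members, in rising order of the length of C1-C4 at the transition state: the methoxy member, 2.25 Å; the chloro member, 2.35 Å, and the methyl member, 2.35 Å, and the ethyl member, 2.36 Å, about the same. How evenly do the bonds change? In rising order of the synchronicity at the transition state: the ethyl member, 0.80, and the methyl member, 0.81, and the chloro member, 0.83, about the same; the methoxy member, 0.92.

What about C9 itself, the atom that bears the group? In rising order of the charge on C9 at the transition state: the chloro member, 0.00 e; the ethyl member, 0.04 e, and the methyl member, 0.05 e, about the same; the methoxy member, 0.23 e. Does the charge on C9 at the transition state go along with the barrier? Among the four members, in two of the four pairs that differ in both, the lower barrier in electronic energy above the separated molecules at ωB97M-V/def2-TZVP//B3LYP-D3(BJ)/def2-SVP in the gas phase goes with the less positive charge on C9 at the transition state, in the other two with the more positive: the two do not go one way together. Next comes C6, the atom at the other end of that new bond. In rising order of the charge on C6 at the transition state: the methoxy member, -0.16 e; the ethyl member, -0.13 e, and the methyl member, -0.13 e, and the chloro member, -0.12 e, about the same. Now look at the atoms of the other new bond. The methoxy member has C1 with a charge of -0.12 e at the transition state of the methoxy member and C4 with a charge of -0.20 e. The chloro member has C1 with a charge of -0.10 e at the transition state of the chloro member and C4 with a charge of -0.21 e.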